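`C/[C:3](C1OCCO1)=[S+:4]\[O-:8].C[C:1]#[C:5]Br`

C3 carries a methyl group and a ring of five atoms with two oxygens in it. C3 is double-bonded to S4, and S4 is bonded to O8. S4 bears the formal plus charge, O8 the formal minus. On the other molecule, C1 carries a methyl group, C5 carries bromine, and the two are joined by a triple bond. I write the step out: `C/[C:3](C1OCCO1)=[S+:4]\[O-:8].C[C:1]#[C:5]Br>>C[C@:3]1(C2OCCO2)[S:4][O:8][C:5](Br)=[C:1]1C`. The step drawn here, read from left to right, is a 1,3-dipolar cycloaddition of a sulfine (a thiocarbonyl oxide) to an alkyne.

Now the bonds. Two bonds form: C3-C1 and O8-C5. C3-S4 drops to a single bond. C1-C5 is triple on the left and double on the right. Bromine stays on C5, and the methyl group stays on C1. At the saddle point the reacting atoms form a ring of five atoms. That saddle point and the minima on both sides were optimised at B3LYP-D3(BJ)/def2-SVP. Every other level I use is a single point on those geometries.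

Two questions stay open. How high is the barrier at each level? And how far does each value lie from the one at the geometry's own level? I settle the convention now: energies are given in electronic energy at B3LYP-D3(BJ)/def2-SVP in the gas phase, unless something else is named, and a barrier is counted from the separated molecules.

I start at home and write down a barrier in electronic energy above the separated molecules at B3LYP-D3(BJ)/def2-SVP in the gas phase that comes to 16.5 kcal/mol. Next I take a barrier in electronic energy above the separated molecules at B3LYP/6-31G(d)//B3LYP-D3(BJ)/def2-SVP in the gas phase that comes to 26.0 kcal/mol. Then I note a barrier in electronic energy above the separated molecules at B3LYP-D3(BJ)/6-31G(d)//B3LYP-D3(BJ)/def2-SVP in the gas phase that comes to 15.9 kcal/mol. Another name on my list brings a barrier in electronic energy above the separated molecules at PBE0-D3(BJ)/def2-SVP//B3LYP-D3(BJ)/def2-SVP in the gas phase that comes to 16.9 kcal/mol. The last name brings a barrier in electronic energy above the separated molecules at ωB97X-D/def2-SVP//B3LYP-D3(BJ)/def2-SVP in the gas phase that comes to 22.4 kcal/mol.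

Now the two ends of the step, in the same order. I begin with a -65.3 kcal/mol reaction energy in electronic energy between the separate, relaxed molecules of the two sides at B3LYP-D3(BJ)/def2-SVP in the gas phase. Beside it I set a -54.9 kcal/mol reaction energy in electronic energy between the separate, relaxed molecules of the two sides at B3LYP/6-31G(d)//B3LYP-D3(BJ)/def2-SVP in the gas phase. Then I write a -64.5 kcal/mol reaction energy in electronic energy between the separate, relaxed molecules of the two sides at B3LYP-D3(BJ)/6-31G(d)//B3LYP-D3(BJ)/def2-SVP in the gas phase. The next entry is a -71.5 kcal/mol reaction energy in electronic energy between the separate, relaxed molecules of the two sides at PBE0-D3(BJ)/def2-SVP//B3LYP-D3(BJ)/def2-SVP in the gas phase. I finish this list with a -68.7 kcal/mol reaction energy in electronic energy between the separate, relaxed molecules of the two sides at ωB97X-D/def2-SVP//B3LYP-D3(BJ)/def2-SVP in the gas phase.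

Back to the barrier, level by level. At the head of my list, going from B3LYP-D3(BJ)/def2-SVP to B3LYP/6-31G(d)//B3LYP-D3(BJ)/def2-SVP, in electronic energy in the gas phase, raises the barrier, counted from the separated molecules, by 9.5 kcal/mol. Next on my list, going from B3LYP-D3(BJ)/def2-SVP to B3LYP-D3(BJ)/6-31G(d)//B3LYP-D3(BJ)/def2-SVP, in electronic energy in the gas phase, moves the barrier, counted from the separated molecules, by 0.6 kcal/mol, which counts as about the same. Then, going from B3LYP-D3(BJ)/def2-SVP to PBE0-D3(BJ)/def2-SVP//B3LYP-D3(BJ)/def2-SVP, in electronic energy in the gas phase, moves the barrier, counted from the separated molecules, by 0.4 kcal/mol, which counts as about the same. And to close the list, going from B3LYP-D3(BJ)/def2-SVP to ωB97X-D/def2-SVP//B3LYP-D3(BJ)/def2-SVP, in electronic energy in the gas phase, raises the barrier, counted from the separated molecules, by 6.0 kcal/mol. Outside that comparison, ωB97M-V/def2-TZVP, which benchmarks usually find more accurate, gives this step a barrier of 26.8 kcal/mol and a reaction energy of -54.9 kcal/mol on the same geometries.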